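Start with what sits on the reacting atoms in `C/[CH:2]=[N+:1](/C)[O-:4].CN(C)[C:5]#[C:7]C>>CN(C)[C:5]1=[C:7](C)[O:4][N:1](C)[C@@H:2]1C`. The step drawn here, read from left to right, is a 1,3-dipolar cycloaddition of a nitrone to an alkyne. In the nitrone, C2 carries a methyl group and one hydrogen and is double-bonded to N1. N1 carries a second methyl group and O4, and the drawing puts a formal plus charge on N1 and a formal minus charge on O4. The alkyne has two different ends: C5 carries a dimethylamino group and C7 carries a methyl group. Two new bonds form. C2-C5 joins the nitrone carbon to the alkyne carbon with the dimethylamino group, and O4-C7 joins the nitrone oxygen to the alkyne carbon with the methyl group. C2-N1 drops to a single bond, and the triple bond C5-C7 is a double bond in the product. The new ring has five atoms, C2, N1, O4, C7 and C5, the formal charges on N1 and O4 are gone, and C2 is now a stereocentre. On geometries from B3LYP-D3(BJ)/def2-SVP throughout: electronic energies in the gas phase, with barriers from the complex of the two partners. This step's barrier is 22.3 kcal/mol at B3LYP/def2-SVP and 19.7 kcal/mol at B3LYP-D3(BJ)/def2-SVP: it moves by -2.6 kcal/mol. Its class, 55 steps computed alike, has a median of -1.9 kcal/mol for that change, with eight of ten from -3.0 kcal/mol to -0.6 kcal/mol: this step lies inside that span. The class's median added to the barrier at B3LYP/def2-SVP estimates the barrier at B3LYP-D3(BJ)/def2-SVP for a next step computed alike, 1.3 kcal/mol being the allowance: eight of ten or more of the counted steps lay inside. If nothing is added, this step's barrier at B3LYP/def2-SVP is 2.6 kcal/mol off the one at B3LYP-D3(BJ)/def2-SVP; after the median is added the sum, 20.4 kcal/mol, stands 0.7 kcal/mol away, within the allowance. This step is one of the 55 steps counted.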